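`CC(=O)O/[CH:9]=[CH:4]/[CH:8]=[CH2:2].C1CC1[CH:7]=[S:6]`

Student: What happens at the reacting atoms when this diene meets this thiocarbonyl compound, and how high is the barrier?

Tutor: Start with the ring of atoms in which the bonds change: at the saddle point, six reacting atoms stand in one ring, C2, C8, C4, C9, S6 and C7, in the reaction `CC(=O)O/[CH:9]=[CH:4]/[CH:8]=[CH2:2].C1CC1[CH:7]=[S:6]>>CC(=O)O[C@@H:9]1[CH:4]=[CH:8][CH2:2][C@H:7](C2CC2)[S:6]1`.

As drawn, from left to right, this step is a hetero-Diels-Alder reaction of a diene with a thiocarbonyl compound.

The diene is a chain of four carbons, C9, C4, C8 and C2, with double bonds at C4-C9 and C2-C8. C9 bears an acetoxy group through its oxygen and one hydrogen, and C2 is a methylene end. The partner has a double bond between C7 and S6, and C7 bears a cyclopropyl group and one hydrogen. With cyclopropyl as the reference group, the saddle point is endo.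

Two bonds form: C2-C7 forms and C9-S6 forms. C7-S6 drops to a single bond, C4-C9 drops to a single bond, C2-C8 drops to a single bond, and C8-C4 rises to a double bond.

New in the product is a six-membered ring with sulfur as its one heteroatom, and C9 now bears the acetoxy group and S6 side by side.

In this class two molecules meet at the saddle point; its barriers here are measured from the separated molecules, at B3LYP-D3(BJ)/def2-SVP, gas phase, on that level's own geometries and harmonic frequencies.

To the electronic barrier is added the change in zero-point energy, the energy that a molecule's vibrations keep even at absolute zero.

This step's barrier goes from 5.6 kcal/mol in electronic energy to 7.1 kcal/mol with zero-point energy: by +1.5 kcal/mol.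

+1.4 kcal/mol is the median correction over 148 of the class's steps, and +0.9 kcal/mol to +1.8 kcal/mol holds four in five of them; the step told here lies inside that range.

The electronic barrier of a further step, raised by 1.4 kcal/mol, estimates the barrier with zero-point energy; the margin, 0.5 kcal/mol, was enough for at least four in five counted steps.

Here: 7.0 kcal/mol by the sum, 7.1 kcal/mol by the calculation: 0.1 kcal/mol apart, inside the margin.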